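The substrate in this case, `C[Si](C)(C)C[C@H:2]1[CH:3]=[CH:6][CH2:8]1`, is a cyclobutene with a single substituent, a trimethylsilylmethyl group. That group stands on C2, a saturated ring carbon that also carries one hydrogen. Its methylene carbon lies between C2 and silicon, so the silicon atom is two bonds from the ring. C3 and C6 are the two ring carbons of the double bond, each with one hydrogen, and C3 is the direct neighbour of C2. C8 is the second saturated ring carbon, an unsubstituted methylene bonded to both C6 and C2. The four-membered ring therefore holds its two saturated carbons side by side, and the substituted one is adjacent to the double bond.

The reaction as drawn is `C[Si](C)(C)C[C@H:2]1[CH:3]=[CH:6][CH2:8]1>>C[Si](C)(C)C/[CH:2]=[CH:3]/[CH:6]=[CH2:8]`. Both sides contain the same atoms, so this is an isomerisation: nothing enters, nothing leaves, and no new connection between atoms is made. The ring bond joining the two saturated carbons, C2-C8, breaks, which leaves the four carbons as an open chain running C2, C3, C6, C8. The single double bond of the ring gives way to two, one at each end of this chain, and the product, `[CH2:8]=[CH:6]/[CH:3]=[CH:2]/C[Si](C)(C)C`, is a conjugated diene. C8 becomes its unsubstituted methylene end. C2 sits at the other end of the diene and keeps its hydrogen and the trimethylsilylmethyl group, which stands trans to C6 across the new double bond as drawn. C2 is the one stereocentre of the substrate as drawn, and the diene has none. The substituent itself passes through the step unchanged.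

How high is the barrier to this ring opening? Energies are electronic, at B3LYP-D3(BJ)/def2-SVP; the barrier is counted from the minimum at the reactant end of the path; each number in a solvent rests on single points at the gas-phase geometries and is set against the gas phase; 0.5 kcal/mol or less counts as about the same. The calculation finds a barrier of 29.8 kcal/mol in the gas phase for this opening. Acetonitrile lowers the barrier by 0.7 kcal/mol in the conductor-like model and lowers it by 0.1 kcal/mol in SMD: the second counts as about the same as in the gas phase. Toluene lowers the barrier by 0.4 kcal/mol in the conductor-like model and raises it by 0.4 kcal/mol in SMD: both count as about the same as in the gas phase. In the conductor-like model the barrier comes out about the same in acetonitrile and in toluene: 0.3 kcal/mol apart. By charge is meant the IAO charge. The labelled atoms are C2, C3, C6 and C8, the four ring carbons of the cyclobutene as drawn: C2-C8 breaks, C2-C3 and C6-C8 each rise to a double bond, and C3-C6 drops to a single bond. Signs aside, the labelled atoms bear about as much charge at the transition state as at the reactant end of the path. Take 100 steps computed alike whose labelled atoms bear about as much charge, signs aside, at the transition state: acetonitrile in the conductor-like model lowers the barrier in 54 of them, leaves it about the same in 33 and raises it in 13; this step is among the 54 with the lower barrier; in SMD acetonitrile leaves this step's barrier about the same.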